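Look first at the groups around the reacting atoms, as they are drawn in this step: `C=[C:7]([OH:9])[N:8](N)[C:1](N)=O>>N[C:1](=O)[OH:9].C=[C:7]=[N:8]N`. The steps of its class are taken from two public data sets and computed anew: those in which the same pattern of bonds between the same elements forms, breaks and changes in order.

What sits on C7 in the reactant, `C=[C:7]([OH:9])[N:8](N)[C:1](N)=O`? You find three things: a methylene end joined by a double bond, the hydroxyl oxygen O9, and the nitrogen N8. And on N8? Again three: C7, the carbonyl carbon C1, and an amino group. C1 carries its doubly bonded oxygen and an amino group of its own, and its third bond runs to N8. You therefore have an alkene carbon with a hydroxyl group and a carbonyl carbon, both attached to the one nitrogen. O9 and C1 are linked through C7 and N8, and they share no bond yet.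

Which bonds change? Compare the two sides of the reaction. Two bonds break and one forms. The C7-O9 bond breaks, the N8-C1 bond breaks, and C1-O9 is the new bond. The N8-C7 bond rises to a double bond. What about the hydrogen on O9? As drawn, it stays on that oxygen on both sides. The bonds to the methylene end, the amino group on N8 and the groups on C1 stay as they are.

How many molecules come out? Two. In `N[C:1](=O)[OH:9]`, carbamic acid, C1 now bears O9 as a hydroxyl group. In `C=[C:7]=[N:8]N`, C7 now bears two double bonds, one to the methylene end and one to N8. At the saddle point, the reacting atoms C1, O9, C7 and N8 form a ring of four atoms.

Gas phase, electronic energies, barriers from the minimum at the reactant end of the path; the geometries come from B3LYP-D3(BJ)/def2-SVP. This step's barrier reads 77.5 kcal/mol at M06-2X/def2-TZVP and 74.2 kcal/mol at ωB97M-V/def2-TZVP, a move by -3.3 kcal/mol. Over 143 steps of the class, computed alike, that change has a median of -3.2 kcal/mol; its middle eight tenths run from -3.8 kcal/mol to -2.0 kcal/mol: this step lies inside that span. In eight of ten or more of these steps the class's median, added to the barrier at M06-2X/def2-TZVP, gave the barrier at ωB97M-V/def2-TZVP to within 1.2 kcal/mol: on a next step of the class computed alike allow for that much. This step's own sum, 74.3 kcal/mol, misses its barrier at ωB97M-V/def2-TZVP by 0.1 kcal/mol: within the allowance; taken as it is, the barrier at M06-2X/def2-TZVP misses that at ωB97M-V/def2-TZVP by 3.3 kcal/mol; this step is itself among the 143 steps counted.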